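In the nitrile oxide `COc1ccc([C:4]#[N+:7][O-:3])cc1`, C4 carries a phenyl ring with a methoxy group in the para position, N7 bears a formal positive charge and O3 bears a formal negative charge, with nothing further attached to O3. In the alkyne `C[C:6]#[C:8]Br`, C6 carries a methyl group and C8 carries a bromine atom. Either alkyne carbon can meet C4, and the other then meets O3, which gives a fork with two products. On the path called bromo-bearing carbon at carbon, drawn as `COc1ccc([C:4]#[N+:7][O-:3])cc1.C[C:6]#[C:8]Br>>COc1ccc(-[c:4]2[n:7][o:3][c:6](C)[c:8]2Br)cc1`, C4-C8 and O3-C6 form, and the product `COc1ccc(-[c:4]2[n:7][o:3][c:6](C)[c:8]2Br)cc1` has bromine on the ring carbon next to C4 and methyl on the ring carbon next to O3. On the path called bromo-bearing carbon at oxygen, drawn as `COc1ccc([C:4]#[N+:7][O-:3])cc1.C[C:6]#[C:8]Br>>COc1ccc(-[c:4]2[n:7][o:3][c:8](Br)[c:6]2C)cc1`, C4-C6 and O3-C8 form, and the product `COc1ccc(-[c:4]2[n:7][o:3][c:8](Br)[c:6]2C)cc1` has bromine on the ring carbon next to O3 and methyl on the ring carbon next to C4. C4-N7 and C6-C8 are drawn triple on the reactant side and stand inside the ring on the product side.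

From the structures alone, the forecaster mistook C4 for the nucleophilic end of the dipole and O3 for the electrophilic end, whereas in a nitrile oxide the oxygen is the nucleophilic end and the carbon the electrophilic one. It argued that the lone pairs of bromine would push electron density onto the remote carbon C6. On that mistaken view of the dipole, the forecaster expected C8 to accept the push from C4 best. C6 should lie closer to developing positive character, and that should pair it with O3. The forecaster thought that bromine next to C4 would carry a limited penalty. The aryl ring could rotate away from it, while methyl next to C4 would bring its hydrogens against the ring. The forecaster expected that the path forming C4-C8 and O3-C6 would have the lower barrier. It reasoned that both substituents would be weak perturbations, and it guessed a figure for the gap.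

What follows is electronic energy at ωB97M-V/def2-TZVP on geometries from B3LYP-D3(BJ)/def2-SVP in the gas phase, with each barrier counted from the separated molecules, wherever nothing else is named. On the two barriers: the blind forecast that the bromo-bearing carbon at carbon path would have the lower barrier holds: the barrier in electronic energy above the separated molecules at ωB97M-V/def2-TZVP//B3LYP-D3(BJ)/def2-SVP in the gas phase on the bromo-bearing carbon at carbon path, 15.2 kcal/mol, is lower than that on the bromo-bearing carbon at oxygen path, 17.4 kcal/mol. The blind forecast of 1.5 kcal/mol for the gap by which the bromo-bearing carbon at carbon path would lie below the other, both barriers taken in electronic energy above the separated molecules at ωB97M-V/def2-TZVP//B3LYP-D3(BJ)/def2-SVP in the gas phase, came out 0.7 kcal/mol too small, which counts as a hit. The bromo-bearing carbon at carbon path is favoured over the bromo-bearing carbon at oxygen path, of the paths computed, and the barrier in electronic energy above the separated molecules at ωB97M-V/def2-TZVP//B3LYP-D3(BJ)/def2-SVP in the gas phase of the bromo-bearing carbon at oxygen path lies 2.2 kcal/mol above that of the bromo-bearing carbon at carbon path.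

For the transition states, by bond order is meant the Wiberg bond order in the IAO basis, by charge the IAO charge, at B3LYP-D3(BJ)/def2-SVP. At each of them the reacting atoms form a ring of five atoms. The transition state is early in both paths. At the transition state of the bromo-bearing carbon at carbon path, C4-C8 and O3-C6 are about equally far along, and C4-C6 and O3-C8 are about equally far along at the transition state of the bromo-bearing carbon at oxygen path. The two paths are about the same in the mean share of their change in bond order that the two forming bonds have made, the charge on C4, the charge on O3 and the synchronicity, all at the transition state.

The alkyne carbons are the next atoms to read. The calculation shows C8 with a charge of -0.24 e at the transition state of the bromo-bearing carbon at carbon path beside C6 with a charge of 0.01 e. The second path shows C6 with a charge of -0.08 e at the transition state of the bromo-bearing carbon at oxygen path beside C8 with a charge of -0.17 e. Turning to the two products, the reaction energy in electronic energy between the separate, relaxed molecules of the two sides at ωB97M-V/def2-TZVP//B3LYP-D3(BJ)/def2-SVP in the gas phase on the bromo-bearing carbon at oxygen path, -84.4 kcal/mol, is higher than that on the bromo-bearing carbon at carbon path, -86.9 kcal/mol. Finally, for the same two transition states, the barrier in electronic energy above the separated molecules at B3LYP-D3(BJ)/def2-SVP in the gas phase on the bromo-bearing carbon at oxygen path, 14.0 kcal/mol, is higher than that on the bromo-bearing carbon at carbon path, 11.5 kcal/mol.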